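On seeing `C[CH2:9][O:1][CH2:8][CH:7]1CC1`, the forecaster pictured a cyclic fragmentation that would run through a ring of six reacting atoms. The drawn structures fix what must happen. H9 sits on C9, the carbon next to the ether oxygen O1. O1 is bonded to the methylene carbon C8, and C8 is bonded to C7, a carbon of the three-membered ring that carries H7. C9-H9 breaks, C7-H7 breaks and O1-C8 breaks, while H9-H7 forms. C9-O1 rises to a double bond and C8-C7 rises to a double bond. The products are the aldehyde `CC=O`, the alkene `C=C1CC1` and dihydrogen `[H][H]`.

The forecaster reasoned that such an extrusion of dihydrogen would be thermally demanding. It reasoned that two strong bonds from carbon to hydrogen and one carbon-oxygen single bond would have to stretch before the carbonyl, the alkene and the new bond between the hydrogens could repay the cost. The two hydrogens were expected to start far apart, at opposite ends of the chain. The forecaster thought that the methyl group on C9 would help the developing carbonyl, and that the neighbouring oxygen would weaken C9-H9. On the other side, the forecaster argued that the bond from a cyclopropane carbon to its hydrogen should be stronger, and that the exocyclic double bond of the product would bring no relief. The forecaster concluded that this end would lag, and mistakenly took that to mean that C7-H7 should be the more stretched of the two at the transition state, though a breaking bond that lags is the less stretched. The barrier was expected to lie above those of ordinary pericyclic steps and below simple homolysis. The forecaster assumed that breaking and making would balance near the middle of the path, so the transition state should be central.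

The geometry comes before any energy. The reactant minimum has C7-H7 measuring 1.10 Å at the reactant end of the path and C9-H9 measuring 1.11 Å. On the cyclopropane side, the optimised saddle point has C7-H7 measuring 1.43 Å at the transition state. The forecast of 1.52 Å for C7-H7 came out 0.09 Å too long, which counts as a hit. On the aldehyde side, the same structure has C9-H9 measuring 1.53 Å. As to this second length, the forecast of 1.42 Å for C9-H9 came out 0.11 Å too short, which counts as a hit. Even so, the guess that C7-H7 would be the more stretched of the two does not hold, as C9-H9 is the longer. How the two hydrogen transfers are coupled is also settled: along the path C9-H9 and C7-H7 change together. The ether bond begins as O1-C8 measuring 1.41 Å at the reactant end of the path, and the saddle point shows O1-C8 measuring 2.17 Å at the transition state. Between the two hydrogens the calculation finds H9-H7 measuring 0.93 Å, to be set beside H9-H7 measuring 0.76 Å at the product end of the path.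

The height of the saddle point is the next question, and it needs a convention: unless something else is named, an energy here is an electronic energy at M06-2X/def2-TZVP on geometries from B3LYP-D3(BJ)/def2-SVP in the gas phase, and a barrier is counted from the minimum at the reactant end of the path. The climb from the ether is a barrier in electronic energy above the minimum at the reactant end of the path at M06-2X/def2-TZVP//B3LYP-D3(BJ)/def2-SVP in the gas phase that comes to 90.1 kcal/mol. The blind forecast of 71.0 kcal/mol for the barrier in electronic energy above the minimum at the reactant end of the path at M06-2X/def2-TZVP//B3LYP-D3(BJ)/def2-SVP in the gas phase came out 19.1 kcal/mol too low. The fragmentation as a whole has a 48.2 kcal/mol reaction energy in electronic energy between the minima at the two ends of the path at M06-2X/def2-TZVP//B3LYP-D3(BJ)/def2-SVP in the gas phase.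

What remains is where on the path the saddle point lies, and that is read from bond orders; the charges are IAO charges and the bond orders are of Wiberg's kind, in the IAO basis, at B3LYP-D3(BJ)/def2-SVP. For the ether bond, O1-C8 has covered 71% of the way to its product bond order at the transition state, and for the new bond between the hydrogens, H9-H7 has covered 49% of the way to its product bond order. Across the set, on average the four forming and breaking bonds stand at 61% of their change in bond order. Concerning the position, the blind forecast that the transition state would be central does not hold: the transition state is late.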